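How high is the barrier when a chlorophenyl ring swings past the ring it is bonded to, and how do the barriers of these molecules rank? OrbMol v2 (a neural network potential) produced geometries and energies. I have set the drawings out in turn, with the turning bond named for each.

First comes molecule A, `Cc1c2c(cc3[C@H]4c5c(C)[n:3][n:1](-[c:2]6[cH:7]ccc[c:4]6Cl)[c:5]5[O:6]C(C)(C)[C@H]4CSc3n2)ccc1`, where the chlorophenyl ring sits on N1 of a pyrazole and N1-C2 is the bond that turns. The pyrazole carries a methyl group on its carbon next to N3, and O6 leads into a ring with methyl groups on the carbon beside it. Further out lies a sulfur ring joined to a methylquinoline. Of the four atoms beside the axis of molecule A, C5 belongs to a fused ring, N3 is bare, C4 bears a chlorine and C7 bears a hydrogen. In the flat form of molecule A C5 lines up with C7, and N3 with C4. The twist of one ring against the other of molecule A reads 0° at the saddle point, against about 60° in the first minimum and about 65° in the second minimum. At the transition state, where C5 of molecule A meets C7, O6···H7 is down to 2.04 Å.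

Next comes molecule B, `n1c2[n:13]([c:15]([n:10]1)-[c:9]1[cH:12]ccc[c:14]1[Cl:11])nc(-c1nccc3c1cccc3)s2`, which holds its chlorophenyl ring on C15 of a triazole, with C9-C15 as the axis. The triazole shares a bond with a thiadiazole, and the far carbon of that thiadiazole holds an isoquinoline, attached at the carbon beside the isoquinoline nitrogen. Around C9-C15 of molecule B, C12 bears a hydrogen, C14 bears a chlorine, N10 is bare and N13 belongs to a fused ring. At the saddle point C14 of molecule B faces N10 and C12 faces N13. The twist of one ring against the other of molecule B is about 50° in the first minimum, 0° in the transition state and about 50° in the second minimum. Where C14 of molecule B passes N10, the nearest approach is Cl11···N10 at 2.94 Å.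

Last comes molecule C, `[c:18]1([c:22]2c(cccc2)c(n[n:21]1)Nc1ccc(cc1)C)-[c:17]1[cH:20]ccc[c:19]1[Cl:16]`, a phthalazine with its chlorophenyl ring on C18, and here C17-C18 does the turning. The opposite carbon of the phthalazine bears an amine nitrogen, which links to a phenyl ring with a methyl group across from that nitrogen. Next to the axis of molecule C, C20 bears a hydrogen, C19 bears a chlorine, N21 is bare and C22 belongs to a fused ring. In the flat form of molecule C C19 lines up with N21, and C20 with C22. The twist of one ring against the other of molecule C reads 12° at the transition state, against about 65° in the first minimum and about 65° in the second minimum. At the transition state, where C19 of molecule C meets N21, Cl16···N21 is down to 2.77 Å.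

Each shows a turn around the bond linking two aromatic rings, through the plane. Now for the energies, taken on one footing for all of them. The zero is the starting form, in gas-phase electronic energy. The computation yields a barrier of 8.7 kcal/mol for molecule A, alongside a barrier of 2.5 kcal/mol for molecule B. It also finds a saddle point 19.5 kcal/mol above the start for molecule C. A single starting conformer stands behind each barrier. End minus start of molecule A is 0.6 kcal/mol, too little to call one the lower. Each molecule has a single computed saddle point here, and more may exist. The end minus the start of molecule B comes to 0.0 kcal/mol, and the two count as level. The potential imitates ωB97M-V/def2-TZVPD. The end of molecule C lies at 0.0 kcal/mol against the start, which counts as level. The barriers rise in the order molecule B, molecule A, molecule C. Keep the drawings side by side when you read that order. These are different molecules, so a gap in barrier need not come from the axis alone.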